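In the reaction as drawn, `[BH3-:3][NH3+:1].C/[N:8]=[CH:2]/c1ccccc1Cl>>[BH2:3][NH2:1].C[NH:8][CH2:2]c1ccccc1Cl`, N1 and B3 of the amine borane bear hydrogens and each other, while the imine has a methyl group on N8 and an ortho-chlorophenyl ring on C2. The step drawn here, read from left to right, is a transfer of two hydrogens from an amine borane to an imine.

Take the amine borane on its own. N1 carries three hydrogens and a formal plus charge, B3 carries three hydrogens and a formal minus charge, and a single bond joins the two atoms. H1 is one of the hydrogens on N1, and H3 is one of the hydrogens on B3. Now the imine. C2 bears one hydrogen of its own as well as the ring, and a double bond joins it to N8. N8 bears the methyl group and no hydrogen. The chlorine stands on the ring carbon next to the one bonded to C2.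

Two bonds break and two form, all of them bonds to hydrogen. H1-N1 breaks and H1-N8 forms, which moves H1 from one nitrogen to the other. B3-H3 breaks and H3-C2 forms, which moves H3 from boron to carbon. C2-N8 drops to a single bond. The two hydrogens leave neighbouring atoms of the amine borane and arrive on neighbouring atoms of the imine.

In the amine now on the right, N8 bears a hydrogen, and C2 bears two hydrogens. The other product has two hydrogens each on N1 and B3 and is drawn with no formal charges.

The geometries come from B3LYP-D3(BJ)/def2-SVP; the barriers, electronic energies in the gas phase, count from the separated molecules. From B3LYP/def2-SVP to B3LYP-D3(BJ)/def2-SVP this step's barrier goes from 13.8 kcal/mol to 5.8 kcal/mol: by -8.0 kcal/mol. Of its class 44 steps are computed alike: for them that move has a median of -7.4 kcal/mol, and eight of ten lie between -8.0 kcal/mol and -6.5 kcal/mol: this step lies at the lower edge of that span. In eight of ten or more of these steps the class's median, added to the barrier at B3LYP/def2-SVP, gave the barrier at B3LYP-D3(BJ)/def2-SVP to within 0.9 kcal/mol: on a next step of the class computed alike allow for that much. Tried on this step: 6.4 kcal/mol expected, 5.8 kcal/mol found at B3LYP-D3(BJ)/def2-SVP: off by 0.6 kcal/mol, inside the allowance. On the same geometries the more reliable ωB97M-V/def2-TZVP gives this step a barrier of 12.8 kcal/mol.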